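`C/[CH:2]=[CH:7]/[CH:4]=[CH2:6].C[C:8](C=O)=[CH2:9]`

The dienophile `[CH2:9]=[C:8](C)C=O` has two different ends: C9 is a bare methylene end, while C8 carries a methyl group and a formyl group. The diene has a bare methylene end as well, C6, and its other end, C2, carries the group that varies: a methyl group in `C=C/C=C/C` and a methylthio group in `C=C/C=C/SC`. The varied group sits directly on an atom that gains a bond.

What happens to these atoms? The methyl member, as drawn, is `C/[CH:2]=[CH:7]/[CH:4]=[CH2:6].C[C:8](C=O)=[CH2:9]>>C[C@@H:2]1[CH:7]=[CH:4][CH2:6][CH2:9][C@:8]1(C)C=O`. C6-C9 forms, C2-C8 forms, and a six-membered ring closes. C7-C2 drops to a single bond, C4-C7 rises to a double bond, C6-C4 drops to a single bond and C9-C8 drops to a single bond. The methylthio member differs in the group on C2 and in nothing else.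

What should this one change do to the barrier? From the structures one would expect the group on C2 to decide the comparison. The forecaster reasoned that electron density pushed into the diene should lower the barrier. It expected the sulfur lone pair of the methylthio group to donate strongly, and it judged the methyl group a mild donor by comparison. The forecaster concluded that the methylthio diene should have the lower barrier.

Here the level is ωB97M-V/def2-TZVP//B3LYP-D3(BJ)/def2-SVP in the gas phase, energies are told in electronic energy and a barrier is measured from the separated molecules, save where something else is named. The blind forecast that the methylthio member would have the lower barrier holds: the barrier in electronic energy above the separated molecules at ωB97M-V/def2-TZVP//B3LYP-D3(BJ)/def2-SVP in the gas phase for the methyl member, 19.1 kcal/mol, is higher than that for the methylthio member, 15.4 kcal/mol. In the calculation, the barrier in electronic energy above the separated molecules at ωB97M-V/def2-TZVP//B3LYP-D3(BJ)/def2-SVP in the gas phase of the methylthio member lies 3.7 kcal/mol below that of the methyl member. On the size of that gap, the blind forecast of 2.5 kcal/mol for the gap by which the methylthio member would lie below the other, both barriers taken in electronic energy above the separated molecules at ωB97M-V/def2-TZVP//B3LYP-D3(BJ)/def2-SVP in the gas phase, came out 1.2 kcal/mol too small, which counts as a hit.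

What do the two transition states look like? The charges are IAO charges and the bond orders are of Wiberg's kind, in the IAO basis, at B3LYP-D3(BJ)/def2-SVP. The place to start is C2, the atom that bears the group. There, the charge on C2 at the transition state of the methylthio member, -0.25 e, is more negative than that at the transition state of the methyl member, -0.10 e.

How do the two forming bonds, C2-C8 and C6-C9, stand to each other? At the transition state of the methyl member, C6-C9 is further along than C2-C8, and at the transition state of the methylthio member, C6-C9 is further along than C2-C8.

How evenly do they change? The synchronicity at the transition state of the methyl member, 0.52, is larger than that at the transition state of the methylthio member, 0.46. The two members are about the same in the mean share of their change in bond order that the two forming bonds have made, the charge on C6, the charge on C9 and the charge on C8, all at the transition state.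

Where on the path does the saddle point lie? The transition state is early in both members.

Where does the step end? The reaction energy in electronic energy between the separate, relaxed molecules of the two sides at ωB97M-V/def2-TZVP//B3LYP-D3(BJ)/def2-SVP in the gas phase for the methylthio member, -41.1 kcal/mol, is lower than that for the methyl member, -40.0 kcal/mol.

And the barriers at the level of the geometries? The barrier in electronic energy above the separated molecules at B3LYP-D3(BJ)/def2-SVP in the gas phase for the methyl member, 11.5 kcal/mol, is higher than that for the methylthio member, 6.9 kcal/mol.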